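I start with the bonds in `C[C@@H:1]1[CH:3]=[C:7](C2OCCO2)[CH2:4][N:5]=[N:8]1>>C/[CH:1]=[CH:3]\[C:7](C1OCCO1)=[CH2:4].[N:5]#[N:8]`. C1-N8 breaks. C4-N5 breaks. C1-C3 rises to a double bond. C7-C4 rises to a double bond. C3-C7 drops to a single bond. N5-N8 rises to a triple bond. C1 carries the methyl group and C7 carries the dioxolane ring. Both groups stay on the diene, and N5 and N8 leave as dinitrogen.

The step drawn here, read from left to right, is a retro-Diels-Alder loss of dinitrogen from a 3,6-dihydropyridazine to a diene.

I work from one set of structures. The saddle point and the minima on both sides were optimised at B3LYP-D3(BJ)/def2-SVP. Every other level here is a single point on those structures. How high is the barrier? How large is the reaction energy? How far do the two numbers differ from level to level?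

The level is B3LYP-D3(BJ)/def2-SVP in the gas phase and the energies are given in electronic energy, unless something else is named; a barrier is counted from the reactant at its lowest located minimum. I begin with the level that gave the structures. The calculation gives a barrier of 14.4 kcal/mol in electronic energy above the reactant at its lowest located minimum at B3LYP-D3(BJ)/def2-SVP in the gas phase. The step as a whole comes to a -27.5 kcal/mol reaction energy in electronic energy between the separate, relaxed molecules of the two sides at B3LYP-D3(BJ)/def2-SVP in the gas phase.

Now I take the dispersion term away and keep the basis set. What does that do to the barrier? At B3LYP-D3(BJ)/def2-SVP, in electronic energy, the D3(BJ) dispersion term moves the barrier, counted from the reactant at its lowest located minimum, by 0.1 kcal/mol, which counts as about the same. The number itself is a barrier of 14.5 kcal/mol in electronic energy above the reactant at its lowest located minimum at B3LYP/def2-SVP//B3LYP-D3(BJ)/def2-SVP in the gas phase. Beside it I set a -31.2 kcal/mol reaction energy in electronic energy between the separate, relaxed molecules of the two sides at B3LYP/def2-SVP//B3LYP-D3(BJ)/def2-SVP in the gas phase.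

Next comes B3LYP/6-31G(d), which brings another basis set. Here I find a barrier of 13.5 kcal/mol in electronic energy above the reactant at its lowest located minimum at B3LYP/6-31G(d)//B3LYP-D3(BJ)/def2-SVP in the gas phase. For the two sides I note a -30.2 kcal/mol reaction energy in electronic energy between the separate, relaxed molecules of the two sides at B3LYP/6-31G(d)//B3LYP-D3(BJ)/def2-SVP in the gas phase. How far does this land from the level of the structures? Set against B3LYP-D3(BJ)/def2-SVP, B3LYP/6-31G(d)//B3LYP-D3(BJ)/def2-SVP moves the barrier, counted from the reactant at its lowest located minimum, by 0.8 kcal/mol, which counts as about the same, both in electronic energy in the gas phase.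

I change the functional and the basis set at once and go to PBE0-D3(BJ)/def2-TZVP. The climb comes out as a barrier of 17.1 kcal/mol in electronic energy above the reactant at its lowest located minimum at PBE0-D3(BJ)/def2-TZVP//B3LYP-D3(BJ)/def2-SVP in the gas phase. The step as a whole now stands at a -23.8 kcal/mol reaction energy in electronic energy between the separate, relaxed molecules of the two sides at PBE0-D3(BJ)/def2-TZVP//B3LYP-D3(BJ)/def2-SVP in the gas phase. I put the same question again. Set against B3LYP-D3(BJ)/def2-SVP, PBE0-D3(BJ)/def2-TZVP//B3LYP-D3(BJ)/def2-SVP raises the barrier, counted from the reactant at its lowest located minimum, by 2.7 kcal/mol, both in electronic energy in the gas phase.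

Last on my list, on the same structures, I get a barrier of 18.7 kcal/mol in electronic energy above the reactant at its lowest located minimum at ωB97X-D/6-311+G(d,p)//B3LYP-D3(BJ)/def2-SVP in the gas phase. For the two sides I write down a -29.7 kcal/mol reaction energy in electronic energy between the separate, relaxed molecules of the two sides at ωB97X-D/6-311+G(d,p)//B3LYP-D3(BJ)/def2-SVP in the gas phase. One more time I ask for the distance from the level of the structures. Set against B3LYP-D3(BJ)/def2-SVP, ωB97X-D/6-311+G(d,p)//B3LYP-D3(BJ)/def2-SVP raises the barrier, counted from the reactant at its lowest located minimum, by 4.3 kcal/mol, both in electronic energy in the gas phase.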